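On seeing the two structures the forecaster thought at once of a cyclic array of atoms. The step as drawn is `CCOC(=O)[C:7](=[CH2:2])[CH2:3][S@:1](C)=[O:8]>>CCOC(=O)[C:7]([CH2:2][O:8][S:1]C)=[CH2:3]`. The step drawn here, read from left to right, is a [2,3]-sigmatropic rearrangement of an allylic sulfoxide or selenoxide (the Mislow-Evans type).

Reading the left side from the sulfur outward, S1 bears a methyl group and the oxygen O8, and it is bonded to the methylene carbon C3. C3 sits on C7, C7 carries the ethyl ester group, and C7 is joined by a double bond to the terminal carbon C2. On the right side O8 stands on C2, S1 keeps its methyl group and O8, and C3 has become the terminal alkene carbon. So the new bond is C2-O8, and the bond lost is C3-S1. Along the carbon chain, C2-C7 drops to a single bond and C7-C3 rises to a double bond, while S1-O8 drops to a single bond. The atoms S1, O8, C2, C7 and C3 make up the ring of five atoms at the transition state.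

The forecaster reasoned that the shift would be a single concerted move with no separation of charge building up. It reasoned that such a move would be allowed by symmetry, and that this should keep the barrier in check. The forecaster thought the ester group on C7 would polarise the alkene and leave C2 somewhat poor in electrons. It mistakenly expected that polarisation to slow the approach of the oxygen lone pair, though an electron-poor carbon in fact attracts a lone pair, and it expected the forming C2-O8 bond to stay long at the transition state. The forecaster judged a sulfoxide to be more stable than the product, so the step should be uphill in free energy. That should push the transition state somewhat toward the product. The forecaster reasoned that the geometry should stay balanced all the same. It expected the breaking C3-S1 bond to be stretched clearly past a normal single bond. The transition state should be central, with both partial bonds made and broken to about the same degree.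

Energies come next. Energies are given in free energy (low modes after Grimme, 1 atm) at ωB97M-V/def2-TZVP//B3LYP-D3(BJ)/def2-SVP in the gas phase, unless something else is named, and a barrier is counted from the reactant at its lowest located minimum. The calculation gives a 23.2 kcal/mol barrier in free energy (low modes after Grimme, 1 atm) above the reactant at its lowest located minimum at ωB97M-V/def2-TZVP//B3LYP-D3(BJ)/def2-SVP in the gas phase for this step. The blind forecast of 24.0 kcal/mol for the barrier in free energy (low modes after Grimme, 1 atm) above the reactant at its lowest located minimum at ωB97M-V/def2-TZVP//B3LYP-D3(BJ)/def2-SVP in the gas phase was 0.8 kcal/mol too high, which counts as a hit. Comparing the two sides of the step, one has a reaction energy in free energy (low modes after Grimme, 1 atm) between the separate, relaxed molecules of the two sides at ωB97M-V/def2-TZVP//B3LYP-D3(BJ)/def2-SVP in the gas phase that comes to 3.4 kcal/mol.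

Now for the atoms themselves. The motion across the saddle point comes with a single imaginary frequency of 303i cm-1, and the path runs in one stage. The sulfur end of the ring starts from C3-S1 at 1.88 Å at the reactant end of the path. The optimised saddle point has C3-S1 at 2.36 Å at the transition state. The forecast of 2.35 Å for C3-S1 was 0.01 Å too short, which counts as a hit. At the oxygen end, the same structure has C2-O8 at 1.97 Å. The forecast of 2.05 Å for C2-O8 was 0.08 Å too long, which counts as a hit. The product side of the step has C2-O8 at 1.43 Å at the product end of the path. The imaginary mode divides the work between these two bonds. C2-O8 makes up 64% of the stretching of the two forming and breaking bonds in the imaginary mode, and C3-S1 makes up 36% of the stretching of the two forming and breaking bonds in the imaginary mode.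

Distances are one measure, and electrons are another. By bond order is meant the Wiberg bond order in the IAO basis, by charge the IAO charge, at B3LYP-D3(BJ)/def2-SVP. The sulfur and oxygen atoms deserve a look here. Sulfur carries 1.03 e on S1 at the reactant end of the path, and at the saddle point 0.69 e on S1 at the transition state. Oxygen carries -0.87 e on O8 at the reactant end of the path, and at the saddle point -0.68 e on O8 at the transition state.

The bonds of the ring can be read the same way. The saddle point has a C2-O8 bond order of 0.43 and a C3-S1 bond order of 0.44. The rest of the ring shows a C7-C3 bond order of 1.38, a C2-C7 bond order of 1.39 and an S1-O8 bond order of 1.13. Set against the two ends of the path, C2-O8 has made 43% of its change in bond order, and C3-S1 has made 46% of its change in bond order. The two forming and breaking bonds have made 45% of their change in bond order on average, with a synchronicity of 0.96 at the transition state. As for where the saddle point stands on the path, the blind forecast that the transition state would be central holds: the saddle point is central.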